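I look at the groups on the reacting atoms in `CNC(=O)[CH2:7][CH2:1][S@@:9](C)=[O:5]>>CNC(=O)[CH:7]=[CH2:1].C[S:9][OH:5]`. C7 bears the amide carbonyl, H7 and C1. C1 is a methylene group joined to C7 and S9. S9 bears a methyl group and O5. I write down the changes one at a time. H7-O5 forms. H7-C7 breaks. C1-S9 breaks. C7-C1 rises to a double bond. S9-O5 drops to a single bond. That fixes what I am dealing with.

The step drawn here, read from left to right, is a sulfoxide syn elimination.

What height would one expect from these structures? The forecaster reasoned that the carbon-hydrogen bond on C7 would already be polarized by the carbonyl. The forecaster reasoned that negative character developing at C7 would spread onto the carbonyl oxygen. It reasoned that conjugation of the new double bond with the amide would ease the transition state. The forecaster concluded that the barrier would lie below that of a plain alkyl sulfoxide. The forecaster judged the exchange of bonds to be uphill in electronic energy. The forecaster reasoned that the same conjugation would soften that cost.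

Now I need a number. What follows is electronic energy at ωB97M-V/def2-TZVP on geometries from B3LYP-D3(BJ)/def2-SVP in the gas phase wherever nothing else is named, with each barrier counted from the reactant at its lowest located minimum. The calculation gives a barrier in electronic energy above the reactant at its lowest located minimum at ωB97M-V/def2-TZVP//B3LYP-D3(BJ)/def2-SVP in the gas phase that comes to 36.9 kcal/mol. The blind forecast of 27.0 kcal/mol for the barrier in electronic energy above the reactant at its lowest located minimum at ωB97M-V/def2-TZVP//B3LYP-D3(BJ)/def2-SVP in the gas phase was 9.9 kcal/mol too low.

That number is bare electronic energy, and I go through the other kinds one at a time. Zero-point energy is my next stop, and there I write down a barrier in electronic energy with zero-point energy above the reactant at its lowest located minimum at ωB97M-V/def2-TZVP//B3LYP-D3(BJ)/def2-SVP in the gas phase that comes to 32.6 kcal/mol. Enthalpy brings a barrier in enthalpy above the reactant at its lowest located minimum at ωB97M-V/def2-TZVP//B3LYP-D3(BJ)/def2-SVP in the gas phase that comes to 32.7 kcal/mol. For free energy I start with a barrier in free energy (harmonic, 1 atm) above the reactant at its lowest located minimum at ωB97M-V/def2-TZVP//B3LYP-D3(BJ)/def2-SVP in the gas phase that comes to 32.2 kcal/mol. Treating the low modes after Grimme, I have a barrier in free energy (low modes after Grimme, 1 atm) above the reactant at its lowest located minimum at ωB97M-V/def2-TZVP//B3LYP-D3(BJ)/def2-SVP in the gas phase that comes to 32.3 kcal/mol. A standard state for a dissolved species is the fixed reference concentration at which its free energy is counted. On that footing I note a barrier in free energy (harmonic, 1 M) above the reactant at its lowest located minimum at ωB97M-V/def2-TZVP//B3LYP-D3(BJ)/def2-SVP in the gas phase that comes to 32.2 kcal/mol. Its partner with the Grimme treatment is a barrier in free energy (low modes after Grimme, 1 M) above the reactant at its lowest located minimum at ωB97M-V/def2-TZVP//B3LYP-D3(BJ)/def2-SVP in the gas phase that comes to 32.3 kcal/mol.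

Next I keep the geometries and change the method. On the geometries optimised at B3LYP-D3(BJ)/def2-SVP, the saddle point's and those of the minima on both sides, the barrier in electronic energy above the reactant at its lowest located minimum in the gas phase comes to 26.7 kcal/mol at B3LYP-D3(BJ)/def2-SVP, 28.9 kcal/mol at B3LYP/6-31G(d), 32.5 kcal/mol at B3LYP-D3(BJ)/def2-TZVP, 31.1 kcal/mol at ωB97X-D/def2-SVP and 36.9 kcal/mol at ωB97M-V/def2-TZVP. I take the shifts one by one. Here, going from B3LYP-D3(BJ)/def2-SVP to B3LYP/6-31G(d)//B3LYP-D3(BJ)/def2-SVP, in electronic energy in the gas phase, raises the barrier, counted from the reactant at its lowest located minimum, by 2.2 kcal/mol. Then, going from B3LYP-D3(BJ)/def2-SVP to B3LYP-D3(BJ)/def2-TZVP//B3LYP-D3(BJ)/def2-SVP, in electronic energy in the gas phase, raises the barrier, counted from the reactant at its lowest located minimum, by 5.8 kcal/mol. And going from B3LYP-D3(BJ)/def2-SVP to ωB97X-D/def2-SVP//B3LYP-D3(BJ)/def2-SVP, in electronic energy in the gas phase, raises the barrier, counted from the reactant at its lowest located minimum, by 4.4 kcal/mol.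

The continuum solvents come last. Going from the gas phase to a conductor-like polarizable continuum model of acetonitrile at B3LYP-D3(BJ)/def2-SVP, in electronic energy, moves the barrier, counted from the reactant at its lowest located minimum, by 0.4 kcal/mol, which counts as about the same. Changing the model, going from the gas phase to the SMD (solvation model based on density) continuum model of acetonitrile at B3LYP-D3(BJ)/def2-SVP, in electronic energy, moves the barrier, counted from the reactant at its lowest located minimum, by 0.2 kcal/mol, which counts as about the same. With the second solvent, going from the gas phase to a conductor-like polarizable continuum model of toluene at B3LYP-D3(BJ)/def2-SVP, in electronic energy, moves the barrier, counted from the reactant at its lowest located minimum, by 0.3 kcal/mol, which counts as about the same. Its other model completes the set: going from the gas phase to the SMD (solvation model based on density) continuum model of toluene at B3LYP-D3(BJ)/def2-SVP, in electronic energy, moves the barrier, counted from the reactant at its lowest located minimum, by 0.0 kcal/mol, which counts as about the same.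

Where does the step lead? The path ends with a reaction energy in electronic energy between the minima at the two ends of the path at ωB97M-V/def2-TZVP//B3LYP-D3(BJ)/def2-SVP in the gas phase that comes to 17.2 kcal/mol. I also note a reaction energy in electronic energy between the minima at the two ends of the path at B3LYP-D3(BJ)/def2-SVP in the gas phase that comes to 7.8 kcal/mol. The calculation adds a reaction energy in electronic energy between the separate, relaxed molecules of the two sides at ωB97M-V/def2-TZVP//B3LYP-D3(BJ)/def2-SVP in the gas phase that comes to 21.6 kcal/mol. The blind forecast of 8.0 kcal/mol for the reaction energy in electronic energy between the separate, relaxed molecules of the two sides at ωB97M-V/def2-TZVP//B3LYP-D3(BJ)/def2-SVP in the gas phase was 13.6 kcal/mol too low.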